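Look at what sits on the reacting atoms in `C[C:7][Cl:3].Cc1ccc([SiH:4](C)C)cc1>>Cc1ccc([Si:4](C)(C)[C@@H:7](C)[Cl:3])cc1`: C7 carries a methyl group and Cl3, while Si4 carries two methyl groups, a para-methylphenyl ring and H4. The step drawn here, read from left to right, is an insertion of a singlet carbene into the Si-H bond of a hydrosilane.

What are the molecules on the left? `C[C:7][Cl:3]` is the carbene, and C7 is its carbene centre, bonded to just two neighbours: the methyl carbon and Cl3. `Cc1ccc([SiH:4](C)C)cc1` is the hydrosilane, and you can see that its ring carries a further methyl group, para to Si4. And what stands on the right? `Cc1ccc([Si:4](C)(C)[C@@H:7](C)[Cl:3])cc1` is one molecule, a silane in which a chloroethyl group has taken the place of the hydrogen on Si4. Which bonds are new? There are two: C7-Si4 forms and C7-H4 forms. Which bond is gone? Si4-H4 breaks, and H4 passes from Si4 to C7. Now count the neighbours of C7 on the product side. It holds four different partners, namely Si4, H4, Cl3 and the methyl carbon, and the drawing gives that centre one definite configuration.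

By reaction energy is meant the difference between the separate, relaxed molecules of the two sides; the energies are electronic, in the gas phase; both levels are run on one set of geometries, from B3LYP-D3(BJ)/def2-SVP. From M06-2X/def2-TZVP to ωB97M-V/def2-TZVP this step's reaction energy goes from -94.2 kcal/mol to -92.3 kcal/mol, a shift of +1.9 kcal/mol. For this class (39 counted steps), the median shift is +1.9 kcal/mol, with eight of ten between +1.4 kcal/mol and +2.4 kcal/mol; this step, one of those counted, lies inside that span. Given a further step of the class, the class's rule gives that step's reaction energy at ωB97M-V/def2-TZVP as the one at M06-2X/def2-TZVP plus 1.9 kcal/mol, with a margin of 0.5 kcal/mol (how far that span reaches from its median); what the margin covers is the shift's spread among the counted steps, not the error of either level. On this step -94.2 kcal/mol plus 1.9 kcal/mol gives -92.3 kcal/mol, which is the value computed at ωB97M-V/def2-TZVP to the tenth.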